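`Br[C:1]#[N+:9][O-:6].CC(C)(C)/[CH:3]=[CH:7]/[N+](=O)[O-]`

Five atoms carry the whole event in this case: C1, N9 and O6 of the bromonitrile oxide `Br[C:1]#[N+:9][O-:6]`, and C3 and C7 of the nitroalkene `CC(C)(C)/[CH:3]=[CH:7]/[N+](=O)[O-]`. In the first partner the bromine sits on C1, which is drawn with a triple bond to the positively charged N9, and N9 in turn holds the negatively charged O6. In the second partner C3 bears the tert-butyl group and C7 bears the nitro group, the two carbons being joined by a double bond of trans geometry. The product `CC(C)(C)[C@@H:3]1[C:1](Br)=[N:9][O:6][C@H:7]1[N+](=O)[O-]` is a five-membered heterocycle in which these same atoms are linked in a closed sequence.

Reading reactants against product gives the list of changes. C1-C3 forms and O6-C7 forms; these are the two new bonds that close the ring. The bond C1-N9 drops to a double bond as drawn. The bond C3-C7 drops to a single bond. The tert-butyl group, the nitro group and the bromine remain on the atoms that carried them at the outset, and the oxygen terminus ends up on the carbon that holds the nitro group.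

The drawn structures leave several matters open. How high is the barrier? Where along the path does the transition state lie? How does each of the two new bonds develop as the ring closes, and does the path pass through one stage or several? These are questions for the calculation, and two conventions need fixing at this point. For the energies, barriers are counted from the complex of the two partners; unless something else is named they are given in electronic energy, in the gas phase, at B3LYP-D3(BJ)/def2-SVP. For the electronic descriptors, the charges are IAO charges and the bond orders are of Wiberg's kind, in the IAO basis.

The path is best followed through the two separations that must close, carbon to carbon and oxygen to carbon. Near the reactant end of the relevant stretch, at 2% of the stretch of the path in which the bonds change the electronic energy at B3LYP-D3(BJ)/def2-SVP in the gas phase is 9.7 kcal/mol above the complex of the two partners, with C1-C3 at 2.58 Å (bond order 0.06), O6-C7 at 2.60 Å (0.05).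

The next thing to locate is the summit. According to the computed profile, the transition state lies at 32% of the stretch of the path in which the bonds change. On its character, judged by how far the bond changes have come, the transition state is early.

Beyond the summit the same two contacts remain the quantities to watch, now with their bond orders as the principal measure. Around the middle of the stretch, at 51% of the stretch of the path in which the bonds change the electronic energy at B3LYP-D3(BJ)/def2-SVP in the gas phase is 10.5 kcal/mol above the complex of the two partners, with C1-C3 at 1.98 Å (bond order 0.59), O6-C7 at 2.12 Å (0.41).

How each new bond progresses can be stated individually. For the carbon-carbon contact, C1-C3 reaches half of its change at 45% of the stretch of the path in which the bonds change. For the oxygen-carbon contact, O6-C7 reaches half of its change at 59% of that stretch. As to the overall form of the profile, the path runs in one stage.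

There remains the height of the summit itself. The geometry optimisation and its own energies yield a 14.8 kcal/mol barrier in electronic energy above the complex of the two partners at B3LYP-D3(BJ)/def2-SVP in the gas phase. Single-point evaluation on the same geometries returns an 18.1 kcal/mol barrier in electronic energy above the complex of the two partners at ωB97M-V/def2-TZVP//B3LYP-D3(BJ)/def2-SVP in the gas phase.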